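`C/[CH:9]=[CH:5]/[CH:7]=[CH2:8].Brc1ccc(C[CH:6]=[O:1])cc1`

The diene carries a methyl group on its terminal carbon C9, while its other terminus, C8, is an unsubstituted methylene end; C5 and C7 are the two inner carbons. The aldehyde carbon C6 bears one hydrogen and a methylene group, and that methylene group links it to a phenyl ring with bromine in the para position. The step as drawn is `C/[CH:9]=[CH:5]/[CH:7]=[CH2:8].Brc1ccc(C[CH:6]=[O:1])cc1>>C[C@H:9]1[CH:5]=[CH:7][CH2:8][O:1][C@@H:6]1Cc1ccc(Br)cc1`. As drawn, from left to right, this step is a hetero-Diels-Alder reaction of a diene with a heterodienophile. Two new bonds form, C9-C6 and C8-O1. C5-C7 rises to a double bond, C9-C5 and C7-C8 drop to single bonds, and C6-O1 drops to a single bond. The product is a six-membered ring with one oxygen atom in it. Its atoms C9 and C6 are neighbours, and each keeps its substituent from the starting molecules. The calculation locates an exo transition state, in which the reacting atoms form a ring of six atoms.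

How high is this saddle point, and above what? How much of the answer depends on the method used for the energies? Here the level is ωB97M-V/def2-TZVP//B3LYP-D3(BJ)/def2-SVP in the gas phase, energies are told in electronic energy and a barrier is measured from the separated molecules, save where something else is named. The climb from the two free molecules comes out as a barrier of 25.7 kcal/mol at ωB97M-V/def2-TZVP//B3LYP-D3(BJ)/def2-SVP in the gas phase, in electronic energy, above the separated molecules.

The separated molecules are one starting point. The complex of the two partners, the minimum at the reactant end of the path, is another. The same saddle point also carries a barrier of 27.6 kcal/mol at ωB97M-V/def2-TZVP//B3LYP-D3(BJ)/def2-SVP in the gas phase, in electronic energy, above the complex of the two partners. How far apart do the two zeros lie? Counted from the complex of the two partners the barrier in electronic energy at B3LYP-D3(BJ)/def2-SVP in the gas phase is 3.6 kcal/mol higher than counted from the separated molecules. One caution: in a basis of this size each partner borrows the other's basis functions once the two are close, which lowers the complex and the transition state by a few kcal/mol against the separated molecules (basis-set superposition).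

The next question concerns the method. What do other levels give when the structures stay untouched? With the saddle point and the minima on both sides kept as optimised at B3LYP-D3(BJ)/def2-SVP, the barrier in electronic energy above the separated molecules in the gas phase comes to 19.5 kcal/mol at B3LYP-D3(BJ)/def2-SVP, 29.7 kcal/mol at B3LYP/6-31G(d), 18.5 kcal/mol at B3LYP-D3(BJ)/6-31G(d), 20.9 kcal/mol at PBE0-D3(BJ)/def2-TZVP and 25.7 kcal/mol at ωB97M-V/def2-TZVP. How far does each value shift? In the first comparison, going from B3LYP-D3(BJ)/def2-SVP to B3LYP/6-31G(d)//B3LYP-D3(BJ)/def2-SVP, in electronic energy in the gas phase, raises the barrier, counted from the separated molecules, by 10.2 kcal/mol. In the second, going from B3LYP-D3(BJ)/def2-SVP to B3LYP-D3(BJ)/6-31G(d)//B3LYP-D3(BJ)/def2-SVP, in electronic energy in the gas phase, moves the barrier, counted from the separated molecules, by 1.0 kcal/mol: the two values count as about the same. In the third, going from B3LYP-D3(BJ)/def2-SVP to PBE0-D3(BJ)/def2-TZVP//B3LYP-D3(BJ)/def2-SVP, in electronic energy in the gas phase, raises the barrier, counted from the separated molecules, by 1.4 kcal/mol.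

Where does the step lead? It ends in the ring `C[C@H]1C=CCO[C@@H]1Cc1ccc(Br)cc1`. The path has a reaction energy of -25.5 kcal/mol at ωB97M-V/def2-TZVP//B3LYP-D3(BJ)/def2-SVP in the gas phase, in electronic energy, between the minima at the two ends of the path. It also shows a reaction energy of -22.9 kcal/mol at B3LYP-D3(BJ)/def2-SVP in the gas phase, in electronic energy, between the minima at the two ends of the path.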